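`Cc1ccc([N:5]=[N+:1]=[N-:3])cc1.O=C1OC(=O)[CH:8]=[CH:4]1`

One group changes between these two reactions, and you start there: the group on N5, which is 4-methylphenyl in `Cc1ccc(N=[N+]=[N-])cc1` and 3-nitrophenyl in `[N-]=[N+]=Nc1cccc([N+](=O)[O-])c1`. The partner is `O=C1C=CC(=O)O1` in both cases. Now read the reaction as drawn for the 4-methylphenyl member: `Cc1ccc([N:5]=[N+:1]=[N-:3])cc1.O=C1OC(=O)[CH:8]=[CH:4]1>>Cc1ccc([N:5]2[N:1]=[N:3][C@H:8]3C(=O)OC(=O)[C@@H:4]23)cc1`. What do you see? N5 bonds to C4, N3 bonds to C8, and N1 stays between them, so a ring of five atoms closes. C4-C8 drops to a single bond, and so does N5-N1. Where does the varied group sit, then? Directly on N5, an atom that gains a bond, while N3 lies at the other end of the nitrogen chain.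

That leaves you with some open questions. What does the swap do to the barrier? Does the new bond at N5 run ahead of the one at N3? Do the charges on the reacting atoms shift? Where does each reaction end?

Begin with the barrier, and with the terms for every energy you will meet: the level is ωB97M-V/def2-TZVP//B3LYP-D3(BJ)/def2-SVP in the gas phase, the energies are given in electronic energy and a barrier is counted from the separated molecules, unless something else is named. In the calculation, going from the 4-methylphenyl member to the 3-nitrophenyl member raises the barrier in electronic energy above the separated molecules at ωB97M-V/def2-TZVP//B3LYP-D3(BJ)/def2-SVP in the gas phase by 1.2 kcal/mol, from 15.6 kcal/mol to 16.8 kcal/mol.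

Now look at each transition state and judge it for yourself. You need one convention here: bond orders are Wiberg bond orders in the IAO basis and charges are IAO charges, at B3LYP-D3(BJ)/def2-SVP. Ask about N5-C4, the bond at the substituted atom, and set N3-C8 beside it. For the methyl-bearing member, the answer is this: at the transition state of the 4-methylphenyl member, N3-C8 and N5-C4 are about equally far along. And with the nitro group in place? Here the computed structure tells you that at the transition state of the 3-nitrophenyl member, N3-C8 and N5-C4 are about equally far along.

What about the charges on the four atoms that form bonds, and the evenness of the two bond formations? The two members are about the same in the mean share of their change in bond order that the two forming bonds have made, the charge on N5, the charge on N3, the charge on C4, the charge on C8 and the synchronicity, all at the transition state.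

Next, go to the end of the path, the two products `Cc1ccc(N2N=N[C@H]3C(=O)OC(=O)[C@H]32)cc1` and `O=C1OC(=O)[C@H]2[C@@H]1N=NN2c1cccc([N+](=O)[O-])c1`. How do they compare with their starting molecules? For this pair, the reaction energy in electronic energy between the separate, relaxed molecules of the two sides at ωB97M-V/def2-TZVP//B3LYP-D3(BJ)/def2-SVP in the gas phase for the 4-methylphenyl member, -24.4 kcal/mol, and that for the 3-nitrophenyl member, -24.0 kcal/mol, are about the same.

And the two barriers from the geometry calculation itself? There, the barrier in electronic energy above the separated molecules at B3LYP-D3(BJ)/def2-SVP in the gas phase for the 3-nitrophenyl member, 10.9 kcal/mol, is higher than that for the 4-methylphenyl member, 9.8 kcal/mol.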